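`[H]/N=[CH:7]\[C:9](=C)C.[H]/N=[C:6](\C)[NH2:4]`

Notes to self on this exchange. Start with what hangs on the reacting atoms. C6 carries a methyl group, an imine nitrogen and the amino nitrogen N4. C7 carries one hydrogen and an imine nitrogen, and it is joined to C9. C9 is a vinyl carbon with a methyl group and a methylene end. Drawn out, the reaction is `[H]/N=[CH:7]\[C:9](=C)C.[H]/N=[C:6](\C)[NH2:4]>>[H]/N=[C:6](\C)[C:9](=C)C.[H]/N=[CH:7]\[NH2:4]`. C6-C9 forms and N4-C7 forms. C9-C7 breaks and C6-N4 breaks. At the transition state the reacting atoms make a ring of four atoms.

The forecaster reasoned that the small ring and the strong breaking bonds would make this exchange orbitally poor. The forecaster thought that no metal would be there to hold the partial bonds. The forecaster expected a barrier beyond what a thermal reaction would tolerate.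

For the sequence, the forecaster reasoned that the imine nitrogen on C6 could push with its lone pair as C6-N4 lengthened. C6-N4 should then yield first, with N4 starting to bind C7 as it left. Only then would C6 be electron-poor enough for attack by C9. C9 should be a poor nucleophile because its double bond would be conjugated into the imine at C7. So C6-N4 was expected to change before C6-C9.

The forecaster expected the exchange to be close to thermoneutral, so the transition state should sit midway and count as central. The forecaster reasoned that there would be one transition state and no intermediate, so the path should run in one stage.

Now the calculation. The level is B3LYP-D3(BJ)/def2-SVP in the gas phase and the energies are given in electronic energy, unless something else is named; a barrier is counted from the complex of the two partners. The bond orders are of Wiberg's kind, in the IAO basis.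

Where does the transition state lie? The transition state lies at 43% of the stretch of the path in which the bonds change. The blind forecast that the transition state would be central holds: judged by how far the bond changes have come at the transition state, 50% on average (under 40% early, over 60% late), the transition state is central; the per cent of the stretch says where it lies on the way, which is another measure.

Next, the height of the saddle point. The optimised saddle point carries a 96.4 kcal/mol barrier in electronic energy above the complex of the two partners at ωB97M-V/def2-TZVP//B3LYP-D3(BJ)/def2-SVP in the gas phase. It also carries a 94.6 kcal/mol barrier in electronic energy above the complex of the two partners at B3LYP-D3(BJ)/def2-SVP in the gas phase. The blind forecast of 70.0 kcal/mol for the barrier in electronic energy above the complex of the two partners at B3LYP-D3(BJ)/def2-SVP in the gas phase lies 24.6 kcal/mol under the calculated value.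

Take C6-C9 and C9-C7 next, with N4-C7 and C6-N4 beside them. 49% into the stretch of the path in which the bonds change, the electronic energy at B3LYP-D3(BJ)/def2-SVP in the gas phase stands at 93.3 kcal/mol above the complex of the two partners; C6-C9 is 2.10 Å long (bond order 0.42), N4-C7 is 1.50 Å long (0.87), C9-C7 is 2.27 Å long (0.20), C6-N4 is 1.52 Å long (0.82).

Do the two bonds at C6 change together or one after the other? The blind forecast that C6-N4 would change before C6-C9 along the path does not hold: along the path C6-N4 lags behind C6-C9. Bond by bond, C6-C9 reaches half of its change at 54% of the stretch of the path in which the bonds change, and C6-N4 reaches half of its change at 77% of that stretch. C6-N4 and C6-C9 are about equally far along at the transition state.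

And the two bonds at C7? C9-C7 and N4-C7 are about equally far along at the transition state.

The bond to watch next is C6-N4. 99% into the stretch of the path in which the bonds change, the electronic energy at B3LYP-D3(BJ)/def2-SVP in the gas phase stands at 37.1 kcal/mol above the complex of the two partners; C6-C9 is 1.52 Å long (bond order 0.98), N4-C7 is 1.40 Å long (1.11), C9-C7 is 2.72 Å long (0.01), C6-N4 is 2.12 Å long (0.13). At 99% of that stretch the path is not yet at its end: the energy there lies 30.1 kcal/mol above the minimum at the product end of the path. The step has a reaction energy in electronic energy between the minima at the two ends of the path at B3LYP-D3(BJ)/def2-SVP in the gas phase that comes to 7.0 kcal/mol.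

And the shape of the path? The blind forecast that the path would run in one stage holds: the path has a single stage.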